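`C[C:3]#[N+:4][C-:8](c1cccnc1)[CH:1]=[CH2:6]`

Which bonds have to be made, and which have to give way, when C3 and C6 are joined, and what happens to C3-N4, C1-C6 and C8-C1 along the way? Start from the reaction as drawn: `C[C:3]#[N+:4][C-:8](c1cccnc1)[CH:1]=[CH2:6]>>C[C:3]1=[N:4][C:8](c2cccnc2)=[CH:1][CH2:6]1`. As drawn, from left to right, this step is a 1,5-electrocyclisation of a C-vinyl nitrile ylide.

What do you have on the left? Read along the chain from the methyl group. That group sits on C3, C3 is triply bonded to N4, and N4 is singly bonded to C8. N4 carries the formal plus charge and C8 the formal minus charge. What else sits on C8? Two groups. One is a pyridine ring, attached through a carbon separated from the ring nitrogen by one further ring carbon. The other is the vinyl group, with C1 as its inner carbon, bearing one hydrogen, and C6 as its terminal methylene. C3, N4, C8, C1 and C6 therefore make an open chain of five atoms, and its two ends are C3 and C6.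

Now, what changes? C3-C6 forms, and this is the one new bond. C3-N4 drops to a double bond. C1-C6 drops to a single bond. C8-C1 rises to a double bond. Does any bond break outright? None does, as drawn.

And what is new on the right? The product is a neutral five-membered ring of one nitrogen and four carbons, and both formal charges are gone. C6 is now a ring methylene, C1 a ring carbon with one hydrogen, and the methyl group and the pyridine ring remain on C3 and C8.

Counted from the reactant at its lowest located minimum: electronic energies, gas phase, geometries from B3LYP-D3(BJ)/def2-SVP throughout. This step's barrier reads 11.6 kcal/mol at M06-2X/def2-TZVP and 9.0 kcal/mol at ωB97M-V/def2-TZVP, a move by -2.6 kcal/mol. The class's own record, 66 steps computed alike: a median move of -2.8 kcal/mol, eight of ten from -3.2 kcal/mol to -2.6 kcal/mol: this step lies at the upper edge of that span. For a next step of this class computed alike: add the class's median to the barrier at M06-2X/def2-TZVP and allow for 0.4 kcal/mol: in eight of ten or more of these steps the sum lay that near the barrier at ωB97M-V/def2-TZVP. This step's own sum, 8.8 kcal/mol, misses its barrier at ωB97M-V/def2-TZVP by 0.2 kcal/mol: within the allowance; taken as it is, the barrier at M06-2X/def2-TZVP misses that at ωB97M-V/def2-TZVP by 2.6 kcal/mol; this step is itself among the 66 steps counted.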